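The question is how high the barrier of this step is, how long the two forming bonds are at the transition state, and where along the path that transition state lies. The forecaster saw only the structures, the bonds that change, the level, the medium and the question asked, and it saw no number of the calculation. The step is drawn as `N#Cc1ccc([N:4]=[N+:7]=[N-:6])cc1.CS[C:2]#[C:5]C>>CS[c:2]1[n:6][n:7][n:4](-c2ccc(C#N)cc2)[c:5]1C`. The step drawn here, read from left to right, is a 1,3-dipolar cycloaddition of an azide to an alkyne. Partner A is `N#Cc1ccc([N:4]=[N+:7]=[N-:6])cc1`, which bears N4, N6 and N7, and partner B is `C[C:5]#[C:2]SC`, which bears C2 and C5. Two bonds form, N4-C5 and N6-C2. The product bears a five-membered ring. N4 carries the aryl ring, and N6 is the terminal nitrogen of the azide. The cyano group stands on the aryl ring of partner A. In partner B the methylthio group stands on C2 and a methyl group stands on C5.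

The forecaster reasoned that the cyano group would pull electron density from the azide and make N6 the more electrophilic end. It reasoned that this pull would push the alkyne into the role of the electron donor. The forecaster thought that the sulfur lone pair would make C5 the nucleophilic carbon and C2 the more electrophilic one. To the forecaster the natural pairing would therefore put C5 onto N6. The forecaster concluded that the path drawn here would be the poorer polar match, with C5 joining N4 and C2 joining N6. It expected a barrier a little above that of a plain aryl azide with a dialkyl alkyne. The forecaster reasoned that an entropy price for bringing two molecules together would come on top of the electronic barrier. For the geometry, the mismatch should keep the difference between the two forming bonds small. The forecaster expected N4-C5 to be the shorter of the two, since C5 should be the freer and activated carbon. The methylthio group should get in the way of the approach at N6-C2, which would leave that bond the longer one. The transition state should be central, between the reactant pair and the ring.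

The calculation takes up these questions in turn, and energy comes first. Energies are given in free energy (low modes after Grimme, 1 M) at ωB97M-V/def2-TZVP//B3LYP-D3(BJ)/def2-SVP in the gas phase and a barrier is counted from the separated molecules, unless something else is named. The calculation opens with a 14.2 kcal/mol barrier at B3LYP-D3(BJ)/def2-SVP in the gas phase, in electronic energy, above the separated molecules. The electronic distortion energy of partner A at B3LYP-D3(BJ)/def2-SVP in the gas phase, 18.8 kcal/mol, is larger than that of partner B, 10.1 kcal/mol. Set beside these stands an electronic interaction energy of -14.8 kcal/mol between the two distorted partners at the transition state at B3LYP-D3(BJ)/def2-SVP in the gas phase. The barrier asked for is a 32.9 kcal/mol barrier at ωB97M-V/def2-TZVP//B3LYP-D3(BJ)/def2-SVP in the gas phase, in free energy (low modes after Grimme, 1 M), above the separated molecules. The blind forecast of 30.0 kcal/mol for the barrier in free energy (low modes after Grimme, 1 M) above the separated molecules at ωB97M-V/def2-TZVP//B3LYP-D3(BJ)/def2-SVP in the gas phase came out 2.9 kcal/mol too low. For the step as a whole the calculation has a -51.5 kcal/mol reaction energy at ωB97M-V/def2-TZVP//B3LYP-D3(BJ)/def2-SVP in the gas phase, in free energy (low modes after Grimme, 1 M), between the separate, relaxed molecules of the two sides.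

The geometry is the next question. The path runs in one stage, and its saddle point has a single imaginary frequency of 362i cm-1. The optimised structure has N4-C5 at 2.27 Å at the transition state. The forecast of 2.15 Å for N4-C5 came out 0.12 Å too short, which counts as a hit. At the sulfur-bearing carbon the structure shows N6-C2 at 2.12 Å. The forecast of 2.28 Å for N6-C2 came out 0.16 Å too long. The forecast that N4-C5 would be the shorter of the two forming bonds does not hold: N6-C2 is the shorter. In the finished ring the calculation has N4-C5 at 1.37 Å at the product end of the path and N6-C2 at 1.37 Å.

What remains is the place of the transition state on the path. Charges are IAO charges and bond orders are Wiberg bond orders in the IAO basis, at B3LYP-D3(BJ)/def2-SVP. The new ring bonds show a bond order of 0.24 for N4-C5 at the transition state and a bond order of 0.32 for N6-C2. The old multiple bonds stand at a bond order of 2.13 for N7-N6 and a bond order of 2.38 for C5-C2. Between the molecules, partner A has taken up 0.06 e of charge at the transition state, and partner B has given up 0.06 e of charge at the transition state. In terms of progress, N4-C5 has made 20% of its change in bond order at the transition state, and N6-C2 has made 24% of its change in bond order. The two forming bonds have made 22% of their change in bond order on average, with a synchronicity of 0.90 at the transition state. The blind forecast that the transition state would be central does not hold: the transition state is early.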